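`COC(OC)/[CH:9]=[CH:6]/[CH2:5][SiH3:8]`

The silyl group sits on the methylene carbon C5, next to the alkene carbon C6, and the other alkene carbon, C9, carries a hydrogen and a dimethoxymethyl group: `COC(OC)/[CH:9]=[CH:6]/[CH2:5][SiH3:8]>>COC(OC)[C@H:9]([CH:6]=[CH2:5])[SiH3:8]`. As drawn, from left to right, this step is a 1,3-silyl shift of an allylsilane. The reactant, `COC(/[CH:9]=[CH:6]/[CH2:5][SiH3:8])OC`, is an open chain in which C6 and C9 are joined by a double bond drawn trans, each with one hydrogen, and C5 bears two hydrogens besides Si8. The product, `[CH2:5]=[CH:6][C@H:9]([SiH3:8])C(OC)OC`, is an isomer of it, with a terminal vinyl group, made up of C6 and C5, on C9. On the product side Si8-C9 is the new bond, and Si8-C5 is gone. C5-C6 rises to a double bond, and C6-C9 drops to a single bond. C9 bears four different groups in the product: hydrogen, silyl, vinyl and dimethoxymethyl. This stereocentre is drawn as one enantiomer. Electronic energies in the gas phase are used throughout; only the level of the energy changes: the geometries are those of B3LYP-D3(BJ)/def2-SVP; a reaction energy is the difference between the reactant and the product, each at its lowest located minimum. For this step the calculation gives a reaction energy of 3.5 kcal/mol at B3LYP/def2-SVP and of 2.1 kcal/mol at B3LYP-D3(BJ)/def2-SVP: the reaction energy shifts by -1.4 kcal/mol. Within the class, over 227 counted steps, the shift has a median of -2.0 kcal/mol, eight of ten from -2.8 kcal/mol to -0.7 kcal/mol; this step, one of those counted, lies inside that span. For a further step in this class, take 2.0 kcal/mol off its reaction energy at B3LYP/def2-SVP to estimate the one at B3LYP-D3(BJ)/def2-SVP, usually to within 1.3 kcal/mol, as far as that span reaches from the median; such a margin covers the move from one level to the other and says nothing of the error left at the second. Worked on this step, 3.5 kcal/mol less 2.0 kcal/mol makes 1.5 kcal/mol, against 2.1 kcal/mol at B3LYP-D3(BJ)/def2-SVP; the difference, 0.6 kcal/mol, is inside the margin.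

How often such an estimate holds was counted on some computed cases of the class; for further cases it may hold less often.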